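I start with the drawing: `Br/[CH:2]=[CH:6]\[CH2:7][N:4]=[N+:5]=[N-:8]>>Br[C@H:2]([N:8]=[N+:5]=[N-:4])[CH:6]=[CH2:7]`. On the left, C2 carries the bromine and a double bond to C6. C6 is joined to C7, a methylene carbon. C7 carries the azide chain through N4, then N5, then the terminal N8. On the right, C2 still carries the bromine, and it now carries N8 as well. C7 is a methylene end, double-bonded to C6. The azide chain has turned around: N4 is now the terminal nitrogen. Both sides hold the same atoms. So N8-C2 forms and N4-C7 breaks. C7-C6 rises to a double bond, and C6-C2 drops to a single bond.

As drawn, from left to right, this step is a [3,3]-sigmatropic shift of an allylic azide (Winstein rearrangement).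

Now my questions. How high is the saddle point between these two ends? How far does that height move when the method changes? Where does the step land relative to its start?

Before any number, I fix what a number means here. Unless something else is named, an energy here is an electronic energy at ωB97M-V/def2-TZVP on geometries from B3LYP-D3(BJ)/def2-SVP in the gas phase and a barrier is counted from the reactant at its lowest located minimum.

I take the height of this saddle point first, and I write down a 30.7 kcal/mol barrier in electronic energy above the reactant at its lowest located minimum at ωB97M-V/def2-TZVP//B3LYP-D3(BJ)/def2-SVP in the gas phase.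

This one saddle point carries other numbers too. I keep the geometries and swap the method. With the saddle point and the minima on both sides kept as optimised at B3LYP-D3(BJ)/def2-SVP, the barrier in electronic energy above the reactant at its lowest located minimum in the gas phase comes to 28.6 kcal/mol at B3LYP-D3(BJ)/def2-SVP, 30.8 kcal/mol at M06-2X/6-31G(d), 31.4 kcal/mol at M06-2X/def2-TZVP, 29.5 kcal/mol at PBE0-D3(BJ)/def2-TZVP and 30.7 kcal/mol at ωB97M-V/def2-TZVP.

Now I measure each method against the one that made the geometries. Set against B3LYP-D3(BJ)/def2-SVP, M06-2X/6-31G(d)//B3LYP-D3(BJ)/def2-SVP raises the barrier, counted from the reactant at its lowest located minimum, by 2.2 kcal/mol; both barriers are in electronic energy in the gas phase.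

I go on to the next method. Set against B3LYP-D3(BJ)/def2-SVP, M06-2X/def2-TZVP//B3LYP-D3(BJ)/def2-SVP raises the barrier, counted from the reactant at its lowest located minimum, by 2.8 kcal/mol; both barriers are in electronic energy in the gas phase.

I take the last comparison. Set against B3LYP-D3(BJ)/def2-SVP, PBE0-D3(BJ)/def2-TZVP//B3LYP-D3(BJ)/def2-SVP moves the barrier, counted from the reactant at its lowest located minimum, by 0.9 kcal/mol: the two values count as about the same; both barriers are in electronic energy in the gas phase.

That leaves the end of the path. I get a 0.1 kcal/mol reaction energy in electronic energy between the minima at the two ends of the path at B3LYP-D3(BJ)/def2-SVP in the gas phase. I note a -0.4 kcal/mol reaction energy in electronic energy between the minima at the two ends of the path at ωB97M-V/def2-TZVP//B3LYP-D3(BJ)/def2-SVP in the gas phase.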